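The forecaster could see the drawn structures and the list of changing bonds, and it could see no number of the calculation. The step as drawn is `C[C:6]1=[CH:8][C:3](=O)[C@@:2]1(C)c1ccncc1>>C/[C:6]([CH:8]=[C:3]=O)=[C:2](\C)c1ccncc1`. The step drawn here, read from left to right, is an electrocyclic ring opening of a cyclobutenone to a vinylketene. The reactant carries a four-membered ring. Within that ring, C3 bears the carbonyl oxygen, C8 bears a hydrogen, C6 bears a methyl group, and C2 is a quaternary carbon with a methyl group and a pyridyl ring. C3-C2 is the one bond that breaks. C3-C8 rises to a double bond, C6-C2 rises to a double bond, and C8-C6 drops to a single bond. The product is an open chain in which C3 stands between C8 and the oxygen, with a double bond on each side.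

The forecaster reasoned from the groups on C2. It thought that the methyl group and the pyridyl ring should stabilise the partial radical or cationic character developing at that carbon as the bond stretched. It also reasoned that the pyridyl ring should conjugate with the emerging double bond, and that this should lower the barrier. Against this, it argued that a ketene as product should offer only a small thermodynamic gain, so that the barrier should stay substantial. From these opposing arguments it reasoned toward a single figure for the free energy of activation. The forecaster pictured a transition state with the breaking bond stretched and the system still cyclic in character. It also guessed a length for C3-C2 at that point. It expected the shift of the bonds to be partly done, and it concluded that the transition state should be neither clearly early nor clearly late, hence central.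

For the energies of this step, barriers are counted from the minimum at the reactant end of the path; unless something else is named they are given in free energy (low modes after Grimme, 1 M), in the gas phase, at ωB97M-V/def2-TZVP//B3LYP-D3(BJ)/def2-SVP. The path has a single stage. The climb from the ring to the open chain comes out as a 26.5 kcal/mol barrier in free energy (low modes after Grimme, 1 M) above the minimum at the reactant end of the path at ωB97M-V/def2-TZVP//B3LYP-D3(BJ)/def2-SVP in the gas phase. The blind forecast of 27.0 kcal/mol for the barrier in free energy (low modes after Grimme, 1 M) above the minimum at the reactant end of the path at ωB97M-V/def2-TZVP//B3LYP-D3(BJ)/def2-SVP in the gas phase came out 0.5 kcal/mol too high, which counts as a hit. Next comes a reaction energy of 0.5 kcal/mol in free energy (low modes after Grimme, 1 M) between the minima at the two ends of the path at ωB97M-V/def2-TZVP//B3LYP-D3(BJ)/def2-SVP in the gas phase.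

The geometry of the ring bond is the next question. The optimised path runs from C3-C2 measuring 1.59 Å at the reactant end of the path to C3-C2 measuring 2.15 Å at the transition state. For this distance, the forecast of 2.10 Å for C3-C2 came out 0.05 Å too short, which counts as a hit.

What remains is how far the bonds have come at the saddle point. Here by bond order is meant the Wiberg bond order in the IAO basis, by charge the IAO charge, at B3LYP-D3(BJ)/def2-SVP. The ring bond gives the measure of progress: C3-C2 has covered 62% of the way to its product bond order at the transition state. The transition state shows a bond order of 0.36 for C3-C2 and a bond order of 1.33 for C3-C8. The same structure has a bond order of 1.24 for C6-C2 and a bond order of 1.41 for C8-C6. The blind forecast that the transition state would be central does not hold: the transition state is late.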